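Bonds to make and break in `C=[CH:1][N:4](C)[C:7](=C)[OH:8]>>C=[C:7]=[N:4]C.C=[CH:1][OH:8]`, by label: C1-O8 forms, N4-C1 and C7-O8 break. This step is classed by the bonds that change in it: a carbon-oxygen bond forms, a carbon-nitrogen bond breaks, a carbon-oxygen bond breaks and a carbon-nitrogen single bond becomes a double bond; the other members are steps that start from one molecule, taken from two public data sets and computed anew, that share this pattern. Membership goes by the changing bonds and by which of them share an atom, not by what else the molecule bears; the largest member has 10 non-hydrogen atoms.

Now the drawing itself. The reactant, `C=[CH:1][N:4](C)[C:7](=C)[OH:8]`, is a single open-chain molecule with no formal charge, and N4 is its centre: a nitrogen carrying three carbon substituents, namely C1, a methyl group and C7. C1 is a vinyl carbon, with one hydrogen and a double bond to a terminal methylene. C7 carries the hydroxyl oxygen O8 and a double bond to a second terminal methylene, and it has no hydrogen of its own. The chain of reacting atoms runs C1, N4, C7, O8, and at the saddle point these atoms form a ring of four atoms. Beyond the groups named here, nothing else sits on the reacting atoms. Two neutral molecules come out of one. N4-C7 rises to a double bond, which makes `C=[C:7]=[N:4]C` a ketenimine: C7 now bears two double bonds, one to N4 and one to its methylene, and N4 bears the methyl group. The other product, `C=[CH:1][OH:8]`, is vinyl alcohol, in which C1 now bears O8 as a hydroxyl group in the place N4 held.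

One level throughout, B3LYP-D3(BJ)/def2-SVP, geometries and harmonic frequencies included; 298.15 K, an ideal gas at 1 atm; in this class one molecule passes through the saddle point; each barrier is taken from the minimum at the reactant end of the path. The Gibbs free energy of activation is the electronic barrier plus the changes in zero-point energy and thermal enthalpy, plus the entropy term, which is minus the temperature times the change in entropy. This step's barrier is 92.8 kcal/mol in electronic energy and 88.7 kcal/mol in free energy: a correction of -4.1 kcal/mol. By itself the entropy term is -0.3 kcal/mol: on one molecule's way to the saddle point, translation and nearly all rotation stay as they were. Over 134 counted steps of the class: a median correction of -2.9 kcal/mol, -4.4 kcal/mol to -1.5 kcal/mol for four in five; this step's correction lies inside that range. A margin of 1.5 kcal/mol around the electronic barrier less 2.9 kcal/mol took in at least four in five of these steps: keep it for a further step. 92.8 kcal/mol less 2.9 kcal/mol leaves 89.9 kcal/mol; computed: 88.7 kcal/mol; the gap, 1.2 kcal/mol, lies inside the margin.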